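`CC(C)/[CH:1]=[CH:6]/[C:4](C)(C)[O:5][C:9]#[N:2]`

We have two bonds to settle on the board, N2-C1 to make and O5-C4 to break, and here is the step that does it: `CC(C)/[CH:1]=[CH:6]/[C:4](C)(C)[O:5][C:9]#[N:2]>>CC(C)[C@H:1]([CH:6]=[C:4](C)C)[N:2]=[C:9]=[O:5]`.

As drawn, from left to right, this step is a [3,3]-sigmatropic rearrangement of an allylic cyanate or thiocyanate to an isocyanate or isothiocyanate.

Let us read the left-hand structure slowly. O5 is bonded to C4, a carbon that carries two methyl groups, and on its other side O5 holds C9, the carbon of the cyano group, with N2 at the end. C4 is joined to C6, C6 is double-bonded to C1, and C1 carries an isopropyl group. Walk from N2 through C9, O5, C4, C6 and C1 and back to N2: the reacting atoms form a ring of six atoms at the transition state.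

The other bonds of that ring have to change as well. C6-C1 drops to a single bond. C4-C6 rises to a double bond. C9-O5 rises to a double bond. N2-C9, drawn triple on the left, is drawn double on the right. What stands on the right is `C[C:4](C)=[CH:6][C@H:1]([N:2]=[C:9]=[O:5])C(C)C`, with N2 now bonded to C1.

So what do we ask of this saddle point? How high does it stand above the reactant? Does that number move when we change the level on the same structures? Does it move when a continuum surrounds them? And where does the path end?

Before any energy goes on the board, we fix the setting, unless another is named: electronic energy, ωB97M-V/def2-TZVP//B3LYP-D3(BJ)/def2-SVP, the gas phase, with a barrier measured from the reactant at its lowest located minimum. The calculation places the saddle point at a barrier of 15.0 kcal/mol above the reactant at its lowest located minimum, in electronic energy at ωB97M-V/def2-TZVP//B3LYP-D3(BJ)/def2-SVP in the gas phase.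

Now we leave the structures alone and change the level. Level after level on the same structures (the saddle point and the minima on both sides, from B3LYP-D3(BJ)/def2-SVP), the barrier in electronic energy above the reactant at its lowest located minimum in the gas phase reads 9.2 kcal/mol at B3LYP-D3(BJ)/def2-SVP, 10.9 kcal/mol at B3LYP/6-31G(d), 16.9 kcal/mol at M06-2X/6-311+G(d,p), 15.7 kcal/mol at ωB97X-D/def2-SVP and 15.0 kcal/mol at ωB97M-V/def2-TZVP.

How far does each stand from the level that made the geometries? Taking them in turn, with B3LYP-D3(BJ)/def2-SVP as the reference, B3LYP/6-31G(d)//B3LYP-D3(BJ)/def2-SVP gives a barrier, counted from the reactant at its lowest located minimum, that is 1.7 kcal/mol higher, in electronic energy in the gas phase. Next, with B3LYP-D3(BJ)/def2-SVP as the reference, M06-2X/6-311+G(d,p)//B3LYP-D3(BJ)/def2-SVP gives a barrier, counted from the reactant at its lowest located minimum, that is 7.7 kcal/mol higher, in electronic energy in the gas phase. And then with B3LYP-D3(BJ)/def2-SVP as the reference, ωB97X-D/def2-SVP//B3LYP-D3(BJ)/def2-SVP gives a barrier, counted from the reactant at its lowest located minimum, that is 6.5 kcal/mol higher, in electronic energy in the gas phase.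

One change remains on our board: the medium. The barrier, counted from the reactant at its lowest located minimum, falls by 1.2 kcal/mol on the way from the gas phase into a conductor-like polarizable continuum model of toluene, at B3LYP-D3(BJ)/def2-SVP, in electronic energy. Also, the barrier, counted from the reactant at its lowest located minimum, falls by 1.3 kcal/mol on the way from the gas phase into the SMD (solvation model based on density) continuum model of toluene, at B3LYP-D3(BJ)/def2-SVP, in electronic energy. Next, the barrier, counted from the reactant at its lowest located minimum, falls by 2.4 kcal/mol on the way from the gas phase into a conductor-like polarizable continuum model of acetonitrile, at B3LYP-D3(BJ)/def2-SVP, in electronic energy. Finally, the barrier, counted from the reactant at its lowest located minimum, falls by 2.7 kcal/mol on the way from the gas phase into the SMD (solvation model based on density) continuum model of acetonitrile, at B3LYP-D3(BJ)/def2-SVP, in electronic energy.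

That leaves the other end of the path. How does the product compare with the reactant? The step has a reaction energy that comes to -27.9 kcal/mol between the minima at the two ends of the path, in electronic energy at B3LYP-D3(BJ)/def2-SVP in the gas phase. It has a reaction energy that comes to -22.9 kcal/mol between the minima at the two ends of the path, in electronic energy at ωB97M-V/def2-TZVP//B3LYP-D3(BJ)/def2-SVP in the gas phase.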